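`C[CH:5]=O.NN[N:1]=[CH2:9]`

The bonds to be made and broken run between the named atoms C5, C9, H5 and N1 in the step `C[CH:5]=O.NN[N:1]=[CH2:9]>>C[C:5](=O)[CH2:9][NH:1]NN`. The steps classed with this one are steps that start from two molecules, taken from a public data set and computed anew; they share one pattern of bonds with it: a carbon-carbon bond forms, a hydrogen-nitrogen bond forms, a carbon-hydrogen bond breaks and a carbon-nitrogen double bond becomes a single bond. For the class it counts which bonds change and which of them share an atom, nothing else in the molecules; no member has more than 10 non-hydrogen atoms. One reactant is acetaldehyde, `C[CH:5]=O`, whose carbonyl carbon C5 bears a methyl group, a doubly bonded oxygen and the hydrogen H5. The other reactant, `[CH2:9]=[N:1]NN`, is an open chain of three nitrogen atoms capped by a methylene end. In it, C9 bears two hydrogens and a double bond to N1. As drawn, N1 carries no hydrogen; its remaining neighbour is the middle nitrogen of the chain, which bears one hydrogen and is joined to a terminal amino group. In the step, C5-H5 breaks and C9-N1 drops to a single bond. At the saddle point the reacting atoms C5, H5, N1 and C9 form a ring of four atoms. New in the product `C[C:5](=O)[CH2:9][NH:1]NN`, a ketone, are the C5-C9 bond, which places a methylene group on the carbonyl carbon C5, and the H5-N1 bond, which leaves N1 bearing the former H5, C9 and the middle nitrogen. The geometries come from B3LYP-D3(BJ)/def2-SVP; the barriers, electronic energies in the gas phase, count from the separated molecules. 55.2 kcal/mol at M06-2X/def2-TZVP, 54.7 kcal/mol at ωB97M-V/def2-TZVP: this step's barrier moves by -0.5 kcal/mol between the two. In its class, 76 steps computed alike, the same change comes to -0.9 kcal/mol in the median and to between -1.6 kcal/mol and +0.5 kcal/mol in eight of ten: this step lies inside that span. Here the allowance outweighs the class's median move, -0.9 kcal/mol; what carries over to a next step computed alike is the barrier at M06-2X/def2-TZVP plus the class's median, with an allowance of 1.4 kcal/mol, as an estimate of the barrier at ωB97M-V/def2-TZVP: eight of ten or more of the counted steps lay inside. Left as it stands, this step's 55.2 kcal/mol at M06-2X/def2-TZVP lies 0.5 kcal/mol from its barrier at ωB97M-V/def2-TZVP; adding the median gives 54.3 kcal/mol and leaves 0.4 kcal/mol: within the allowance. The 76 steps counted include this step.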